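Trifluoromethyl member: `C[C:9](C(F)(F)F)=[CH2:5].N#Cc1cccc([C:10](=[O:6])[O:2][OH:4])c1>>C[C@:9]1(C(F)(F)F)[CH2:5][O:4]1.N#Cc1cccc([C:10]([OH:6])=[O:2])c1`

Methyl member: `C[C:9](C)=[CH2:5].N#Cc1cccc([C:10](=[O:6])[O:2][OH:4])c1>>C[C:9]1(C)[CH2:5][O:4]1.N#Cc1cccc([C:10]([OH:6])=[O:2])c1`

One class holds both reactions shown: taken from left to right as drawn, either one is an epoxidation of an alkene by a peracid (the Prilezhaev reaction).

Same in both members: the peracid on the left-hand side, a benzene ring with a cyano group and a peroxy acid group, and the carboxylic acid on the right-hand side, which has that cyano-bearing ring too. In the peroxy acid group, C10 has a double bond to O6 and a single bond to O2, O2 is bonded to O4, and O4 carries H4. In the carboxylic acid, O6 carries the former H4 and C10 has its double bond to O2. The other molecule on the left-hand side is an alkene, with a methylene end C5 double-bonded to C9. The other molecule on the right-hand side is an epoxide, a three-membered ring of two carbons and one oxygen.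

New on the right-hand side, in both members: C5-O4 and C9-O4, which close the ring, and H4-O6. Gone from the left-hand side: O4-H4 and O4-O2. C5-C9 drops to a single bond, C10-O6 drops to a single bond, and O2-C10 rises to a double bond.

The one changed group sits directly on C9, an atom whose bonds change, on both sides of each reaction: a trifluoromethyl group in the trifluoromethyl member, a methyl group in the methyl member. On the right-hand side that puts it on a ring carbon of the epoxide.

Lower means further towards the negative; at 1.0 kcal/mol or less apart, two reaction energies are too close to call; right-hand side less left-hand side, taken between the separate, relaxed molecules of the two sides: that is either member's reaction energy; what is compared throughout is the electronic reaction energy at B3LYP-D3(BJ)/def2-SVP; the structures of reactants and products were optimised once, in the gas phase, and both media use them.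

In the gas phase the trifluoromethyl member shows a reaction energy of -49.6 kcal/mol, the methyl member one of -50.8 kcal/mol: the methyl member is lower in reaction energy by 1.2 kcal/mol.

The trifluoromethyl member's reaction energy in a conductor-like polarizable continuum model of toluene amounts to -51.1 kcal/mol, the methyl member's to -52.4 kcal/mol: the methyl member is lower in reaction energy by 1.3 kcal/mol.

On paper, the methyl member's reaction forwards and the trifluoromethyl member's backwards add up to an exchange, whose energy is the methyl member's reaction energy less the trifluoromethyl member's.

The shifts from the gas phase to the conductor-like model of toluene are -1.5 kcal/mol (the trifluoromethyl member) and -1.6 kcal/mol (the methyl member): the difference goes from -1.2 kcal/mol to -1.3 kcal/mol, a change of 0.1 kcal/mol.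

In this class, where 570 pairs of 412 reactions are counted, the median shift of a reaction energy is 1.5 kcal/mol in size, the median change of a difference 0.2 kcal/mol; eight in ten differences change by 0.5 kcal/mol or less; 314 pairs can be ranked in the gas phase, and in the conductor-like model of toluene the ranking is unchanged in 302, reversed in none and lost, as too close, in 12; this pair is part of that count.

Looking ahead to the next pair of this class, the difference in the gas phase is kept as the estimate in the conductor-like model of toluene, with 0.5 kcal/mol either way covering eight cases out of ten; the lower member stays the lower in 302 of 314 pairs that can be ranked; the 0.2 kcal/mol of a difference compares with 1.5 kcal/mol for a reaction energy on its own: at least double; the 0.5 kcal/mol reflects how the differences scatter, not how accurate the continuum model is.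

Carried over unchanged, this pair's difference would be off by 0.1 kcal/mol, within the 0.5 kcal/mol allowed; the ranking is the same both times: the methyl member lies lower in the gas phase and in the conductor-like model of toluene.

How often such an estimate holds was counted on some computed cases of the class; for further cases it may hold less often.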